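`C[C:3](C)=[N+:5]=[N-:8].COC[C:2]#[C:1]C`

The ring in which the bonds change holds five atoms at the saddle point, C3, N5, N8, C2 and C1, and these atoms come from the two molecules on the left of `C[C:3](C)=[N+:5]=[N-:8].COC[C:2]#[C:1]C>>COC[C:2]1=[C:1](C)[C:3](C)(C)[N:5]=[N:8]1`. As drawn, from left to right, this step is a 1,3-dipolar cycloaddition of a diazo compound to an alkyne. In the first molecule, C3 carries two methyl groups and is bonded to N5, and N5 is bonded to the terminal N8. In the alkyne, C1 carries a methyl group and C2 a methoxymethyl group. Two bonds form as drawn: C3-C1 and N8-C2. C3-N5 drops to a single bond, and C1-C2, drawn triple in the alkyne, is drawn double in the product.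

The saddle point and the minima on both sides were optimised at B3LYP-D3(BJ)/def2-SVP in gas phase, and each further level in this discussion is a single point on those structures. The discussion is confined to this one saddle point. How high is the barrier at the level of the optimisation, how large is the reaction energy there, and how far do the other levels lie from those values?

In what follows, energies are given in electronic energy at B3LYP-D3(BJ)/def2-SVP in the gas phase and a barrier is counted from the separated molecules, unless something else is named. For the level of the optimisation, the calculation finds a 10.6 kcal/mol barrier in electronic energy above the separated molecules at B3LYP-D3(BJ)/def2-SVP in the gas phase. The two sides of the reaction are separated by a reaction energy that comes to -57.1 kcal/mol in electronic energy between the separate, relaxed molecules of the two sides at B3LYP-D3(BJ)/def2-SVP in the gas phase.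

What does the barrier come to once the dispersion term is left out? The single point for that case gives an 18.9 kcal/mol barrier in electronic energy above the separated molecules at B3LYP/def2-SVP//B3LYP-D3(BJ)/def2-SVP in the gas phase. Beside it stands a reaction energy that comes to -47.7 kcal/mol in electronic energy between the separate, relaxed molecules of the two sides at B3LYP/def2-SVP//B3LYP-D3(BJ)/def2-SVP in the gas phase. Put as a shift, at B3LYP-D3(BJ)/def2-SVP, in electronic energy, the D3(BJ) dispersion term lowers the barrier, counted from the separated molecules, by 8.3 kcal/mol.

The remaining two levels each bring another method and another basis set. The first of them yields a 12.8 kcal/mol barrier in electronic energy above the separated molecules at M06-2X/6-311+G(d,p)//B3LYP-D3(BJ)/def2-SVP in the gas phase, and its companion for the overall step is a reaction energy that comes to -58.3 kcal/mol in electronic energy between the separate, relaxed molecules of the two sides at M06-2X/6-311+G(d,p)//B3LYP-D3(BJ)/def2-SVP in the gas phase. Against the level of the optimisation, in electronic energy in the gas phase, the change from B3LYP-D3(BJ)/def2-SVP to M06-2X/6-311+G(d,p)//B3LYP-D3(BJ)/def2-SVP raises the barrier, counted from the separated molecules, by 2.2 kcal/mol.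

The last single point arrives at a 13.6 kcal/mol barrier in electronic energy above the separated molecules at ωB97X-D/6-311+G(d,p)//B3LYP-D3(BJ)/def2-SVP in the gas phase. For the overall step it has a reaction energy that comes to -61.0 kcal/mol in electronic energy between the separate, relaxed molecules of the two sides at ωB97X-D/6-311+G(d,p)//B3LYP-D3(BJ)/def2-SVP in the gas phase. Measured from the same starting level, in electronic energy in the gas phase, the change from B3LYP-D3(BJ)/def2-SVP to ωB97X-D/6-311+G(d,p)//B3LYP-D3(BJ)/def2-SVP raises the barrier, counted from the separated molecules, by 3.0 kcal/mol.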